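Notes to self on the rearrangement of `C#C[C@@H](OC=C)c1ccccn1` to `O=CCC=C=Cc1ccccn1`. What the forecaster could see: the two drawn structures, the list of bonds that change, and the level and medium that were asked about. What it did not see: any energy, any length, any bond order.

From the drawing alone, with labels, `c1ccc([C@@H:3]([C:7]#[CH:5])[O:8][CH:9]=[CH2:2])nc1>>c1ccc([CH:3]=[C:7]=[CH:5][CH2:2][CH:9]=[O:8])nc1`. C3 carries the pyridyl ring, the alkyne carbon C7 and the ether oxygen O8. O8 is joined to the vinyl carbon C9, and C9 to the methylene end C2. C2-C5 forms and O8-C3 breaks. The six atoms C3, O8, C9, C2, C5 and C7 close into a ring at the transition state. The alkyne ends up as an allene and the vinyl ether as an aldehyde.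

The forecaster reasoned that this would be a single pericyclic event without an intermediate. It reasoned that the pyridyl ring on C3 should stabilise positive character building up on that carbon as the bond to oxygen stretches. The forecaster concluded that this should ease the climb compared with the parent ether, and it expected extra driving force from the conjugated aryl allene. The forecaster thought that the alkyne end C5 would be a poor partner for bond making, so the new carbon-carbon contact should stay long. The carbon-oxygen bond was expected to be stretched further along its own course than the carbon-carbon bond is closed. The forecaster judged that both bonds would sit roughly midway between bonded and separated, and it concluded that the transition state should count as central.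

Now the calculation, geometry to begin with. The optimised saddle point has a single imaginary frequency of 445i cm-1, and the path has a single stage. For the new bond it shows a C2-C5 distance of 2.39 Å at the transition state, against a C2-C5 distance of 1.51 Å at the product end of the path. The blind forecast of 2.28 Å for C2-C5 at the transition state came out 0.11 Å too short, which counts as a hit. The ether bond starts with an O8-C3 distance of 1.43 Å at the reactant end of the path and reaches an O8-C3 distance of 1.87 Å at the transition state. On that length, the forecast of 2.02 Å for O8-C3 came out 0.15 Å too long, which counts as a hit.

Next question: how far along are the two bonds? A convention to note here: the charges are IAO charges and the bond orders are of Wiberg's kind, in the IAO basis, at B3LYP-D3(BJ)/def2-SVP. The saddle point carries a bond order of 0.24 for C2-C5 at the transition state and a bond order of 0.46 for O8-C3. In terms of progress, C2-C5 has covered 24% of the way to its product bond order, while O8-C3 has covered 50% of the way to its product bond order. Also, on average the two forming and breaking bonds stand at 37% of their change in bond order. As for where that puts the saddle point, the blind forecast that the transition state would be central does not hold: this is an early transition state.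

Finally the energies. Convention for these: barriers are counted from the reactant at its lowest located minimum; unless something else is named they are given in free energy (low modes after Grimme, 1 atm), in the gas phase, at M06-2X/def2-TZVP//B3LYP-D3(BJ)/def2-SVP. The overall change comes out as a -23.5 kcal/mol reaction energy in free energy (low modes after Grimme, 1 atm) between the separate, relaxed molecules of the two sides at M06-2X/def2-TZVP//B3LYP-D3(BJ)/def2-SVP in the gas phase. The functionals spread: on the geometries optimised at B3LYP-D3(BJ)/def2-SVP, the saddle point's and those of the minima on both sides, the barrier in free energy (low modes after Grimme, 1 atm) above the reactant at its lowest located minimum in the gas phase comes to 24.1 kcal/mol at B3LYP-D3(BJ)/def2-SVP, 25.1 kcal/mol at PBE0-D3(BJ)/def2-TZVP, 29.4 kcal/mol at ωB97X-D/6-311+G(d,p), 30.0 kcal/mol at ωB97X-D/def2-TZVP and 31.1 kcal/mol at M06-2X/def2-TZVP. The blind forecast of 27.0 kcal/mol for the barrier in free energy (low modes after Grimme, 1 atm) above the reactant at its lowest located minimum at M06-2X/def2-TZVP//B3LYP-D3(BJ)/def2-SVP in the gas phase came out 4.1 kcal/mol too low.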